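Start with what sits around the reacting atoms. In `Cl[c:7]1o[cH:6][cH:9][cH:2]1` the chlorine stands on C7, one of the two ring carbons beside the ring oxygen. C6 is the other carbon beside that oxygen, and it carries a hydrogen. In `COC(=O)OC[CH:4]=[O:1]` C4 is the aldehyde carbon, double-bonded to O1. Next to C4 comes a methylene group, which leads through an oxygen to the methyl carbonate end.

The step as drawn is `Cl[c:7]1o[cH:6][cH:9][cH:2]1.COC(=O)OC[CH:4]=[O:1]>>COC(=O)OC[C@H:4]1[C@@H:6]2O[C@@:7](Cl)([CH:2]=[CH:9]2)[O:1]1`.

The step drawn here, read from left to right, is a hetero-Diels-Alder reaction of a diene with a heterodienophile.

C6-C4 forms and C7-O1 forms. C4-O1 drops to a single bond, C6-C9 and C2-C7 drop to single bonds, and C9-C2 rises to a double bond. C7 then carries the chlorine, the ring oxygen and O1. At the transition state the reacting atoms form a ring of six atoms, in the endo arrangement.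

From these structures one would expect a reluctant partner in the furan. The forecaster reasoned that the ring would have to surrender its stabilization. It reasoned that the strong pi bond of the carbonyl would add to that cost. It expected a barrier above that of a furan meeting an alkene. It expected the product to lie below the separated reactants, because these costs should nearly offset the two new single bonds.

Unless the sentence names something else, read every energy as electronic energy at ωB97M-V/def2-TZVP on geometries from B3LYP-D3(BJ)/def2-SVP in the gas phase and every barrier as measured from the separated molecules.

For the climb from the two separate molecules, the calculation gives a barrier of 20.5 kcal/mol in electronic energy above the separated molecules at ωB97M-V/def2-TZVP//B3LYP-D3(BJ)/def2-SVP in the gas phase.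

The blind forecast of 26.0 kcal/mol for the barrier in electronic energy above the separated molecules at ωB97M-V/def2-TZVP//B3LYP-D3(BJ)/def2-SVP in the gas phase was 5.5 kcal/mol too high.

Zero-point energy is the vibrational energy that a molecule keeps even at absolute zero. With that term included, the saddle point stands at a barrier of 22.2 kcal/mol in electronic energy with zero-point energy above the separated molecules at ωB97M-V/def2-TZVP//B3LYP-D3(BJ)/def2-SVP in the gas phase. Enthalpy comes next, with a barrier of 21.5 kcal/mol in enthalpy above the separated molecules at ωB97M-V/def2-TZVP//B3LYP-D3(BJ)/def2-SVP in the gas phase. Free energy brings a barrier of 35.7 kcal/mol in free energy (harmonic, 1 atm) above the separated molecules at ωB97M-V/def2-TZVP//B3LYP-D3(BJ)/def2-SVP in the gas phase. A different handling of the low modes brings a barrier of 36.4 kcal/mol in free energy (low modes after Grimme, 1 atm) above the separated molecules at ωB97M-V/def2-TZVP//B3LYP-D3(BJ)/def2-SVP in the gas phase. Changing the standard state as well brings a barrier of 34.5 kcal/mol in free energy (low modes after Grimme, 1 M) above the separated molecules at ωB97M-V/def2-TZVP//B3LYP-D3(BJ)/def2-SVP in the gas phase.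

So far every count has started from the separated molecules. The two partners can also sit together as a complex, and the count can start there. From that complex the same saddle point shows a barrier of 24.3 kcal/mol in electronic energy above the complex of the two partners at ωB97M-V/def2-TZVP//B3LYP-D3(BJ)/def2-SVP in the gas phase. In free energy, the same start shows a barrier of 27.4 kcal/mol in free energy (low modes after Grimme, 1 atm) above the complex of the two partners at ωB97M-V/def2-TZVP//B3LYP-D3(BJ)/def2-SVP in the gas phase.

Now to where the step leads. The path has a reaction energy that comes to 0.0 kcal/mol in electronic energy between the minima at the two ends of the path at ωB97M-V/def2-TZVP//B3LYP-D3(BJ)/def2-SVP in the gas phase. Its two ends also show a reaction energy that comes to 6.5 kcal/mol in electronic energy between the minima at the two ends of the path at B3LYP-D3(BJ)/def2-SVP in the gas phase. The step has a reaction energy that comes to -3.8 kcal/mol in electronic energy between the separate, relaxed molecules of the two sides at ωB97M-V/def2-TZVP//B3LYP-D3(BJ)/def2-SVP in the gas phase.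

The blind forecast of -6.0 kcal/mol for the reaction energy in electronic energy between the separate, relaxed molecules of the two sides at ωB97M-V/def2-TZVP//B3LYP-D3(BJ)/def2-SVP in the gas phase was 2.2 kcal/mol too low.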